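Here are today's two drawings, side by side on the board: `[C-:14]#[O+:8].[H]/N=[C:9](/C)[NH:6][CH:4]=[CH2:12]>>[H]/N=[C:9](/C)[C:14](=[O:8])[CH2:12]/[CH:4]=[N:6]/[H]` and `C[CH:1]1C[C:2]1(C#N)[NH2:11].[CH:15]#[CH:16]>>[H]/[N:11]=[C:2](/C#N)C[CH:1](C)[CH:16]=[CH2:15]`. Call them the first reaction and the second reaction, in that order, and keep your eye on the labels, because everything we say about them can be read from the atoms you see there.

Start with the first reaction. What goes in? Carbon monoxide, drawn with a negative charge on C14 and a positive charge on O8, and beside it `[H]/N=[C:9](/C)[NH:6][CH:4]=[CH2:12]`. Read that structure from its middle. C9 carries a methyl group, a doubly bonded nitrogen with its hydrogen, and a single bond to N6. N6 in turn carries one hydrogen and a vinyl group, in which C4 is doubly bonded to the terminal methylene carbon C12.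

Now follow the bonds. C14-C9 forms, and C12-C14 forms, which joins the carbon of carbon monoxide to both of these atoms. C9-N6 breaks. C14-O8 goes from the triple bond as drawn to the double bond of a ketone. C4-N6 rises to a double bond, and C12-C4 drops to a single bond. Walk along the chain and you see what that does: the drawing starts with C9, N6, C4, C12 in a row and ends with C9, C14, C12, C4, N6. What is there at the end that was not there at the start? A ketone at C14, with C9 on one side and the methylene carbon C12 on the other, and an imine at the end of the chain, made of C4 and N6. Every hydrogen stays on the atom that carried it, and the methyl group and the doubly bonded nitrogen on C9 come through untouched. At the transition state five of the six named atoms form a ring, and a bond that changes lies outside it.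

The level is ωB97M-V/def2-TZVP on geometries from B3LYP-D3(BJ)/def2-SVP in the gas phase throughout; each barrier is counted from the separated molecules. Temperature 298.15 K; zero-point and thermal terms from a frequency calculation at B3LYP-D3(BJ)/def2-SVP. From electronic energy to free energy, the first reaction's barrier in kcal/mol reads 56.4 (electronic energy), 57.3 (zero-point energy added), 56.0 (enthalpy), 68.3 (free energy, harmonic, 1 atm), 66.4 (free energy, low modes after Grimme, 1 M).

Now turn to the second reaction. Acetylene goes in, C15 triply bonded to C16, and beside it a cyclopropane. One ring carbon, C2, carries a cyano group and an amine group, and the amine nitrogen N11 holds two hydrogens, one of them H11. A second ring carbon, C1, carries a methyl group and one hydrogen, and the remaining ring member is an unlabelled methylene carbon.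

Follow the bonds again. N11-H11 breaks and C15-H11 forms, which hands H11 from the nitrogen to an acetylene carbon. C1-C2 breaks, which opens the three-membered ring, and C1-C16 forms. C2-N11 rises to a double bond, and C16-C15 goes from the triple bond as drawn to a double bond. At the end you are looking at an open chain: an imine at C2 with its cyano group still attached and one hydrogen left on N11, then the former ring methylene, then C1 with its methyl group, and on C1 a vinyl group made of C16 and C15. At the transition state the reacting atoms form a ring of six atoms: H11, N11, C2, C1, C16 and C15.

For the second reaction, in kcal/mol: 56.0 in electronic energy, 54.4 with zero-point energy, 53.4 as an enthalpy, 64.6 as a free energy (harmonic, 1 atm), 62.9 as a free energy (low modes after Grimme, 1 M). From 1 atm to 1 M both free-energy barriers fall by 1.9 kcal/mol at 298.15 K (RT ln 24.46): in each reaction two molecules become one saddle point. The low modes' treatment after Grimme moves the first reaction's barrier by 0.0 and the second's by +0.2 kcal/mol in the last step, apart from the standard state.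

Lay the two drawings next to each other once more. In each, a nitrogen with single bonds at the start ends as the nitrogen of an imine, each builds new carbon-carbon bonds, and each product is an open chain. The molecules that go in are of different make: carbon monoxide beside a vinyl group on nitrogen in one drawing, acetylene beside a cyclopropane with a cyano group in the other. One drawing threads a carbon into a chain and keeps its oxygen as a ketone, and the other opens a ring. In the drawing with carbon monoxide the hydrogens sit on the methyl group, on both nitrogens and on the vinyl carbons, and each one keeps its place. In the drawing with acetylene they sit on the methyl group, the ring carbons, the amine nitrogen and the acetylene carbons, and H11 changes its partner. Side by side, in the second reaction a hydrogen is among the atoms whose bonds form or break, in the first reaction none is; both start from two molecules and end as one; the two are paired because their electronic barriers lie within 5.0 kcal/mol, their heavy atoms within three, they share no molecule and are not of one class. The two barriers, within 1.0 kcal/mol of each other in electronic energy, lie 3.5 kcal/mol apart in free energy (low modes after Grimme, 1 M), the first reaction's the higher. Zero-point energy gives +2.5, the step to enthalpy -0.3, the step to free energy +1.1 and the last step -0.2 kcal/mol to the first reaction's barrier less the second's: in sum +3.1 kcal/mol, from +0.4 kcal/mol in electronic energy to +3.5 kcal/mol in free energy (low modes after Grimme, 1 M); a plus raises the first reaction's barrier against the second's. No other step moves the gap as far as zero-point energy does; that step leads in 57 of every 100 pairs of this kind (a hydrogen at the changing bonds in one reaction alone; both from two molecules to one) chosen as this one is, computed alike, in which one step leads at all. With zero-point energy the second reaction's barrier changes by -1.6 and the first reaction's by +0.9 kcal/mol: the lower step is the second reaction's.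

N11-H11, a bond that breaks, sits in the amine group on C2, the ring carbon that also bears the cyano group in the second reaction as drawn. As drawn, the first reaction starts with eight bonds to hydrogen, the second with ten. Above 2,500 cm-1 the first reaction has eight modes in the two separate molecules and eight at the saddle point, the second ten and nine; in both the first count equals the number of bonds to hydrogen atoms; in the second reaction one bond to hydrogen breaks, N11-H11, and one such mode is missing at the saddle point; in the first reaction none breaks and none is missing. Of the two zero-point steps the modes above 2,500 cm-1 give -0.3 in the first reaction and -5.8 kcal/mol in the second, the lower in the second reaction; all other modes together give +1.2 in the first and +4.2 kcal/mol in the second. As in 67 of 100 pairs of this kind, the reaction with a hydrogen among the atoms whose bonds form or break has the lower zero-point step; this share is counted over all pairs of the kind, and asks only which zero-point step is the lower. The modes above 2,500 cm-1 are the stretches of the bonds to hydrogen; in the second reaction the hydrogen whose bond breaks has no such stretch at the saddle point, and that stretch's zero-point energy comes off the barrier; the modes above 2,500 cm-1 put 5.5 kcal/mol between the two zero-point steps, and all other modes together close 3.0 kcal/mol of that gap again.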